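In `N#CC/[CH:5]=[CH:2]\[CH2:4][O:6][C:8]#[N:9]`, the oxygen O6 of the cyanate group is bonded to the methylene carbon C4, and C4 is bonded to the alkene carbon C2. The other alkene carbon, C5, bears a cyanomethyl group, and the nitrile nitrogen N9 of the cyanate stands at the end of the chain that begins at O6. The step as drawn is `N#CC/[CH:5]=[CH:2]\[CH2:4][O:6][C:8]#[N:9]>>N#CC[C@@H:5]([CH:2]=[CH2:4])[N:9]=[C:8]=[O:6]`. In the product, C5 carries the cyanomethyl group, the nitrogen of an isocyanate group and a vinyl group made of C2 and C4. Reading the two sides against each other, N9-C5 forms and O6-C4 breaks, while C2-C5 drops to a single bond, C4-C2 and O6-C8 rise to double bonds, and C8-N9 drops from a triple to a double bond.

As drawn, from left to right, this step is a [3,3]-sigmatropic rearrangement of an allylic cyanate or thiocyanate to an isocyanate or isothiocyanate.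

From the structures one would expect a large release of energy. The isocyanate should be a far more stable arrangement of the heteroatoms than the cyanate. With so much energy released, the transition state should lie early on the path. The forecaster reasoned that the breaking carbon-oxygen bond would be stretched only modestly and that the new nitrogen-carbon bond would still be long. The forecaster argued that loosening O6-C4 would cost little and would be paid back as the cumulene formed. The forecaster expected O6-C4 to be further along than N9-C5 because the cumulene would gain stability as the oxygen pulled away. The path should run in one stage and hold no intermediate. The forecaster concluded that the shift would be facile.

For the path, what follows is electronic energy at B3LYP-D3(BJ)/def2-SVP in the gas phase, with each barrier counted from the minimum at the reactant end of the path, wherever nothing else is named. By bond order is meant the Wiberg bond order in the IAO basis.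

Look at N9-C5 and O6-C4 on the climb: the point at 24% of the stretch of the path in which the bonds change has an electronic energy at B3LYP-D3(BJ)/def2-SVP in the gas phase of 14.9 kcal/mol above the minimum at the reactant end of the path, with 2.53 Å for N9-C5 (bond order 0.11), 1.90 Å for O6-C4 (0.47).

Where does the transition state lie? The transition state lies at 32% of the stretch of the path in which the bonds change. The height of this saddle point comes out as a barrier of 19.8 kcal/mol above the minimum at the reactant end of the path, in electronic energy at ωB97M-V/def2-TZVP//B3LYP-D3(BJ)/def2-SVP in the gas phase. The path's own profile has a barrier of 15.6 kcal/mol above the minimum at the reactant end of the path, in electronic energy at B3LYP-D3(BJ)/def2-SVP in the gas phase. The blind forecast of 23.0 kcal/mol for the barrier in electronic energy above the minimum at the reactant end of the path at B3LYP-D3(BJ)/def2-SVP in the gas phase was 7.4 kcal/mol too high. Concerning its place on the way, the blind forecast that the transition state would be early holds: at the transition state the two forming and breaking bonds stand, on average, at 38% of their change in bond order; under 40% counts as early and over 60% as late, so it is early; the per cent of the stretch measures something else, the place on the way.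

And do the two bonds change together or one after the other? The blind forecast that O6-C4 would change before N9-C5 along the path holds: along the path O6-C4 changes before N9-C5. Bond by bond, O6-C4 has made half of its change by 27% of the stretch of the path in which the bonds change, and N9-C5 has made half of its change by 62% of that stretch. As for the shape of the path, the blind forecast that the path would run in one stage holds: along the path the bonds change in one stage.

Then N9-C5 and O6-C4 once more: the point at 97% of the stretch of the path in which the bonds change has an electronic energy at B3LYP-D3(BJ)/def2-SVP in the gas phase of 15.6 kcal/mol below the minimum at the reactant end of the path, with 1.53 Å for N9-C5 (bond order 0.87), 2.71 Å for O6-C4 (0.01).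

From the point at 97% of that stretch the energy has 14.6 kcal/mol yet to fall to the minimum at the product end of the path. The step has a reaction energy of -30.2 kcal/mol between the minima at the two ends of the path, in electronic energy at B3LYP-D3(BJ)/def2-SVP in the gas phase.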